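`N#C[C:9]1(C#N)[CH2:7][N:3]1c1ccc(C(=O)C(F)(F)F)cc1`

Let us start with what the board shows. We have a three-membered ring holding one nitrogen and two carbons. The nitrogen is N3, the carbon with two cyano groups is C9, and the methylene end is C7. A phenyl ring stands on N3, and its para position carries the one group we change: a trifluoroacetyl group in one member, a 4-chlorophenyl group in the other. That group sits at a remove from the reacting atoms, across the phenyl ring from N3. We write the step as `N#C[C:9]1(C#N)[CH2:7][N:3]1c1ccc(C(=O)C(F)(F)F)cc1>>N#C[C-:9](C#N)[N+:3](c1ccc(C(=O)C(F)(F)F)cc1)=[CH2:7]` for the trifluoroacetyl member and as `N#C[C:9]1(C#N)[CH2:7][N:3]1c1ccc(-c2ccc(Cl)cc2)cc1>>N#C[C-:9](C#N)[N+:3](c1ccc(-c2ccc(Cl)cc2)cc1)=[CH2:7]` for the 4-chlorophenyl member. On opening, C9-C7 breaks and N3-C7 gains double-bond character.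

From these structures one would expect a polarised transition state, with positive charge gathering on N3 and negative charge on C9. The forecaster assumed that the two cyano groups would serve both members alike. The forecaster reasoned that the trifluoroacetyl group would be a strong acceptor and would tie up the nitrogen lone pair in the reactant. It argued that the same group would oppose donation of that lone pair toward C7 at the transition state. The 4-chlorophenyl group was thought to be close to neutral. The forecaster expected the 4-chlorophenyl member to have the lower barrier by a definite gap.

Unless something else is named, an energy here is an electronic energy at ωB97M-V/def2-TZVP on geometries from B3LYP-D3(BJ)/def2-SVP in the gas phase, and a barrier is counted from the reactant at its lowest located minimum. The blind forecast that the 4-chlorophenyl member would have the lower barrier holds: the barrier in electronic energy above the reactant at its lowest located minimum at ωB97M-V/def2-TZVP//B3LYP-D3(BJ)/def2-SVP in the gas phase for the trifluoroacetyl member, 33.5 kcal/mol, is higher than that for the 4-chlorophenyl member, 32.4 kcal/mol. As for the size of the difference, the blind forecast of 2.5 kcal/mol for the gap by which the 4-chlorophenyl member would lie below the other, both barriers taken in electronic energy above the reactant at its lowest located minimum at ωB97M-V/def2-TZVP//B3LYP-D3(BJ)/def2-SVP in the gas phase, came out 1.4 kcal/mol too large, which counts as a hit. Going from one member to the other, the barrier in electronic energy above the reactant at its lowest located minimum at ωB97M-V/def2-TZVP//B3LYP-D3(BJ)/def2-SVP in the gas phase of the 4-chlorophenyl member lies 1.1 kcal/mol below that of the trifluoroacetyl member.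

Now we turn to each member's transition state. The bond orders are of Wiberg's kind, in the IAO basis and the charges are IAO charges, at B3LYP-D3(BJ)/def2-SVP. The bond to ask about is C9-C7, the ring bond that breaks, and with it the atoms C9 and C7. The two members are about the same in the share of its change in bond order that C9-C7 has made, the charge on C9 and the charge on C7, all at the transition state. Along the path, the transition state is central in both members.

Where does the step end? We arrive at the open forms, `[CH2:7]=[N+:3](c1ccc(C(=O)C(F)(F)F)cc1)[C-:9](C#N)C#N` and `[CH2:7]=[N+:3](c1ccc(-c2ccc(Cl)cc2)cc1)[C-:9](C#N)C#N`, each drawn with a positive formal charge on N3 and a negative one on C9. Comparing the two ends of the step, the reaction energy in electronic energy between the separate, relaxed molecules of the two sides at ωB97M-V/def2-TZVP//B3LYP-D3(BJ)/def2-SVP in the gas phase for the trifluoroacetyl member, 9.0 kcal/mol, is higher than that for the 4-chlorophenyl member, 6.6 kcal/mol.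

How do the two barriers stand with the method behind the geometries? The barrier in electronic energy above the reactant at its lowest located minimum at B3LYP-D3(BJ)/def2-SVP in the gas phase for the trifluoroacetyl member, 25.1 kcal/mol, and that for the 4-chlorophenyl member, 24.3 kcal/mol, are about the same.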